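In `COc1ccccc1[C:8]1=[CH:4][C@H:6](C)[C:7](=[O:2])[CH2:3]1>>COc1ccccc1[C:8](/[CH:4]=[CH:6]/C)=[CH2:3].[C-:7]#[O+:2]` two bonds have to break, C6-C7 and C3-C7, and no pair of atoms that starts apart ends up newly joined. Read the left side as a ring of five atoms: C8, C4, C6, C7 and C3. C7 is the ketone carbon, double-bonded to O2, with C6 on one side carrying a methyl group and the methylene C3 on the other. C8 carries the aryl ring with its methoxy group and is double-bonded to C4. Take C7 and O2 out and an open chain of four carbons remains: C3, C8, C4, C6. In that chain C8-C3 rises to a double bond, C6-C4 rises to a double bond, and C4-C8 drops to a single bond. C7 and O2 leave as carbon monoxide, with C7-O2 rising to a triple bond.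

The step drawn here, read from left to right, is a cheletropic loss of carbon monoxide from a cyclic ketone to a diene.

The drawing tells me which atoms are involved, but the height of the climb has to come from the calculation. A chemist holding this ketone has two plain questions. How high is the saddle point on the way to the diene `C=C(/C=C/C)c1ccccc1OC` and carbon monoxide? And how far does that height differ from one level of theory to the next?

The saddle point and the minima on both sides were optimised at B3LYP-D3(BJ)/def2-SVP, and every other level here is a single point on those geometries. Unless something else is named, an energy here is an electronic energy at B3LYP-D3(BJ)/def2-SVP in the gas phase, and a barrier is counted from the reactant at its lowest located minimum. Getting from the ketone to the saddle point takes a 54.1 kcal/mol barrier in electronic energy above the reactant at its lowest located minimum at B3LYP-D3(BJ)/def2-SVP in the gas phase. The whole step, from the ketone to the diene and carbon monoxide, carries a 30.8 kcal/mol reaction energy in electronic energy between the separate, relaxed molecules of the two sides at B3LYP-D3(BJ)/def2-SVP in the gas phase. Those two numbers are the reference for everything that comes next.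

Start with the level that keeps the functional and swaps the basis set. The saddle point then carries a 52.0 kcal/mol barrier in electronic energy above the reactant at its lowest located minimum at B3LYP-D3(BJ)/6-31G(d)//B3LYP-D3(BJ)/def2-SVP in the gas phase. Going from B3LYP-D3(BJ)/def2-SVP to B3LYP-D3(BJ)/6-31G(d)//B3LYP-D3(BJ)/def2-SVP, in electronic energy in the gas phase, lowers the barrier, counted from the reactant at its lowest located minimum, by 2.1 kcal/mol. The whole step there carries a 30.2 kcal/mol reaction energy in electronic energy between the separate, relaxed molecules of the two sides at B3LYP-D3(BJ)/6-31G(d)//B3LYP-D3(BJ)/def2-SVP in the gas phase.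

Now change the functional and the basis set at once. Here the climb comes out as a 56.8 kcal/mol barrier in electronic energy above the reactant at its lowest located minimum at PBE0-D3(BJ)/def2-TZVP//B3LYP-D3(BJ)/def2-SVP in the gas phase. Going from B3LYP-D3(BJ)/def2-SVP to PBE0-D3(BJ)/def2-TZVP//B3LYP-D3(BJ)/def2-SVP, in electronic energy in the gas phase, raises the barrier, counted from the reactant at its lowest located minimum, by 2.7 kcal/mol. From the ketone to the separate products the step comes to a 35.0 kcal/mol reaction energy in electronic energy between the separate, relaxed molecules of the two sides at PBE0-D3(BJ)/def2-TZVP//B3LYP-D3(BJ)/def2-SVP in the gas phase.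

The last level brings another functional and another basis set again. The step as a whole stands at a 28.8 kcal/mol reaction energy in electronic energy between the separate, relaxed molecules of the two sides at ωB97X-D/6-311+G(d,p)//B3LYP-D3(BJ)/def2-SVP in the gas phase. The climb to the saddle point comes out as a 58.2 kcal/mol barrier in electronic energy above the reactant at its lowest located minimum at ωB97X-D/6-311+G(d,p)//B3LYP-D3(BJ)/def2-SVP in the gas phase. Going from B3LYP-D3(BJ)/def2-SVP to ωB97X-D/6-311+G(d,p)//B3LYP-D3(BJ)/def2-SVP, in electronic energy in the gas phase, raises the barrier, counted from the reactant at its lowest located minimum, by 4.1 kcal/mol.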